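`C[C:9](=O)[O:5]/[CH:4]=[C:2](/F)[C:7](C)=[O:3]>>C[C:9](=O)[O:3]/[C:7](C)=[C:2](/F)[CH:4]=[O:5]`

`C[C:9](=O)[O:5]/[CH:4]=[C:2](/CC#N)[C:7](C)=[O:3]>>C[C:9](=O)[O:3]/[C:7](C)=[C:2](/CC#N)[CH:4]=[O:5]`

The pair shown is made of two reactions of a single class: from left to right as drawn, a 1,5-shift of an acyl group between the two oxygens of an enol ester of a 1,3-dicarbonyl compound each time.

In both reactions the same labelled frame is present: C2 is bonded to C4 and to C7, C7 carries a methyl group, and C9 is the carbonyl carbon of an acetyl group. On the left-hand side the acetyl group is bound through O5 to C4, a carbon bearing one hydrogen and joined by a double bond to C2, and C7 is a ketone carbon with O3 as its carbonyl oxygen. On the right-hand side the acetyl group is bound through O3 to C7, C7 is joined by a double bond to C2, and C4 is an aldehyde carbon with O5 as its carbonyl oxygen. The new bond O3-C9 forms and O5-C9 breaks. C7-C2 rises to a double bond and C4-O5 rises to a double bond; O3-C7 drops to a single bond and C2-C4 drops to a single bond. The one group changed is the substituent on C2: the fluoro member has a fluorine atom there, the cyanomethyl member a methylene carbon that carries the cyano group. On each side that group sits on C2, an atom whose bonds change, with O3 and O5 each two bonds from C2 and C9 three bonds from it.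

The structures of reactants and products were optimised once, in the gas phase, and both media use them; a difference of 1.0 kcal/mol or less is too close to call; above that, the lower reaction energy is the more negative or less positive one; the level B3LYP-D3(BJ)/def2-SVP and electronic energy are common to the four reaction energies; for both members the reaction energy is taken between the reactant and the product, each at its lowest located minimum, right-hand side less left-hand side. The fluoro member's reaction energy in the gas phase amounts to 1.3 kcal/mol, the cyanomethyl member's to 3.8 kcal/mol; the two differ by 2.5 kcal/mol, with the fluoro member the lower. The fluoro member has a reaction energy of 2.0 kcal/mol in a conductor-like polarizable continuum model of toluene, the cyanomethyl member one of 3.7 kcal/mol; the two differ by 1.7 kcal/mol, with the fluoro member the lower. The difference, the cyanomethyl member's reaction energy less the fluoro member's, is itself a reaction energy: that of a formal exchange, the cyanomethyl member's reaction run forwards and the fluoro member's run backwards. Putting the conductor-like model of toluene in place of the gas phase shifts the fluoro member's reaction energy by +0.7 kcal/mol and the cyanomethyl member's by -0.1 kcal/mol; with its sign, the difference is +2.5 kcal/mol before and +1.7 kcal/mol after the change, 0.8 kcal/mol apart. For this class the count runs over 292 pairs, which draw on 222 reactions: by size, reaction energies shift by 0.1 kcal/mol in the median and differences change by 0.2 kcal/mol; eight in ten differences change by no more than 0.4 kcal/mol; a lower member can be named in the gas phase in 76 pairs: in the conductor-like model of toluene the same member is lower in 63, the other in none, and the call is too close in 13; that count includes this pair. On a further pair from this class, the difference in the gas phase is kept as the estimate in the conductor-like model of toluene, with 0.4 kcal/mol either way covering eight cases out of ten; in 63 of the 76 ranked pairs the lower member stays the same; for a single reaction energy the median shift, 0.1 kcal/mol, is not above the 0.2 kcal/mol by which a difference changes; the accuracy of the continuum model is not what these counts test. Held against that rule, this pair's difference changes by 0.8 kcal/mol, outside the rule's 0.4 kcal/mol; in the gas phase as in the conductor-like model of toluene, the lower reaction energy belongs to the fluoro member.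

How often such an estimate holds was counted on some computed cases of the class; for further cases it may hold less often.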